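`F[Si:4](F)(F)[CH2:5]/[CH:9]=[CH:3]/Oc1ccccc1>>F[Si:4](F)(F)[C@@H:3](Oc1ccccc1)[CH:9]=[CH2:5]`

`F[Si:4](F)(F)[CH2:5]/[CH:9]=[CH:3]/c1cccnc1>>F[Si:4](F)(F)[C@@H:3](c1cccnc1)[CH:9]=[CH2:5]`

The two reactions drawn here belong to one class: read from left to right, each is a 1,3-silyl shift of an allylsilane.

The one change between the two structures is the group on C3: the phenoxy member carries a phenoxy group there, joined through its oxygen, and the 3-pyridyl member carries a pyridine ring, joined through a ring carbon that has one carbon between it and the nitrogen. Everything else is common to both. Each starting molecule has a silicon, Si4, with three fluorines, bonded to the methylene carbon C5. C5 is bonded to C9, and C9 is joined to C3 by a double bond. C3 also carries one hydrogen. In each reaction the silicon passes from one end of this three-carbon chain to the other: the Si4-C3 bond forms and the Si4-C5 bond breaks. C9-C3 drops to a single bond, and C5-C9 rises to a double bond. C3 is an atom that gains a bond, so the varied group stands directly on a reacting atom. Neither ring changes any bond as drawn. In each product, C3 holds four different groups: hydrogen, the silicon with its three fluorines, the varied group, and a vinyl group made up of C9 and a methylene end, C5.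

Which barrier is the lower is said only for gaps over 1.0 kcal/mol; a barrier means, for both members, the height above the reactant at its lowest located minimum; electronic energy and the gas phase apply to every barrier here; no structure is optimised anew for either level: the geometries are those of B3LYP-D3(BJ)/def2-SVP.

The phenoxy member comes to a barrier of 50.8 kcal/mol at B3LYP-D3(BJ)/def2-SVP, the 3-pyridyl member to one of 47.6 kcal/mol; the gap is 3.2 kcal/mol, and the lower barrier is the 3-pyridyl member's.

The barriers at ωB97M-V/def2-TZVP are 50.9 kcal/mol for the phenoxy member and 48.0 kcal/mol for the 3-pyridyl member: the two lie 2.9 kcal/mol apart, and the 3-pyridyl member has the lower barrier.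

The change from B3LYP-D3(BJ)/def2-SVP to ωB97M-V/def2-TZVP moves the phenoxy member's barrier by +0.1 kcal/mol and the 3-pyridyl member's by +0.4 kcal/mol; the gap, the 3-pyridyl member's barrier less the phenoxy member's, goes from -3.2 kcal/mol to -2.9 kcal/mol: a move of 0.3 kcal/mol.

For the 245 pairs counted in this class, which 186 reactions make up, a single barrier moves by a median of 0.8 kcal/mol, the gap of a pair by a median of 0.5 kcal/mol, signs left aside; eight of ten gaps stay within 1.5 kcal/mol; where the gap is called at B3LYP-D3(BJ)/def2-SVP, in 158 pairs, the order holds at ωB97M-V/def2-TZVP in 135, turns in none and is too close to call in 23; this pair is among those counted.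

If a further pair of this class is in question, carry the gap over from B3LYP-D3(BJ)/def2-SVP to ωB97M-V/def2-TZVP unchanged and allow 1.5 kcal/mol, which covers eight cases of ten; the barriers themselves move somewhat further: 0.8 kcal/mol in the median against 0.5 kcal/mol, less than twice as far; these numbers are on the change of level alone, not on how true either level is.

Worked on this pair: a move of 0.3 kcal/mol, within the allowance of 1.5 kcal/mol; the 3-pyridyl member has the lower barrier at B3LYP-D3(BJ)/def2-SVP and at ωB97M-V/def2-TZVP alike: the order holds.

How often such an estimate holds was counted on some computed cases of the class; for further cases it may hold less often.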